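What could be known before any number existed? The forecaster saw the two reactants, `[H]/[N:2]=[CH:9]/C` and `N[C:7]1([CH3:3])C[CH2:1]1`, the product `C[CH:9]([NH2:2])[CH2:1]C[C:7](N)=[CH2:3]`, and the list of bonds that change. It saw no energy, no length and no bond order. The drawn structures say this much. C7 is a ring carbon of a three-membered ring and carries an amino group and the methyl carbon C3. C1-C9 forms and H3-N2 forms. C7-C1 breaks and C3-H3 breaks. In the product the ring is open and the former H3 is bonded to N2.

How high would the barrier be? The forecaster reasoned that the ring bond stands in for the double bond of an ene partner, and it thought such a bond a poor substitute. It reasoned that the imine carries nothing to activate it, so C9 would be only a weak electrophile. The amino group on C7 was expected to help by supporting positive character there. The forecaster expected the ring opening to release energy, and it thought that this would take something off the barrier. It also reasoned that attraction between the two partners should reduce the barrier somewhat.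

Where would the hydrogen sit? The forecaster judged N2 basic and thought that H3 would turn acidic with a cationic C7. It expected H3 to lie roughly in the middle between C3 and N2, with the transfer engaged though incomplete.

What would the transition state look like? The forecaster argued that the demanding climb, the ring bond breaking and the hydrogen between its two partners should make it central.

The RGD1 data set gives the saddle point and the energies: electronic energies at B3LYP-D3/TZVP in the gas phase, each side as the set optimised it, each molecule on its own. Ours, on the set's geometries, are the bond orders (Wiberg, IAO basis) and the IAO charges, at B3LYP-D3(BJ)/def2-SVP. The set assigned the saddle point to this reaction with a trained classifier, and it reports no path followed from it at a DFT level.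

The six reacting atoms form a ring at the saddle point. What has to be known about the hydrogen is its distance to each neighbour. On the carbon side the optimised structure has a C3-H3 distance of 1.19 Å at the transition state. The forecast of 1.33 Å for C3-H3 came out 0.14 Å too long, which counts as a hit. On the nitrogen side the same structure shows an H3-N2 distance of 1.62 Å. For this contact, the forecast of 1.37 Å for H3-N2 came out 0.25 Å too short.

What of the two carbon-carbon contacts? The saddle point has a C1-C9 distance of 2.13 Å and a C7-C1 distance of 2.24 Å. Lengths alone leave open how far each bond has changed, and the bond orders speak to that: C7-C1 has made 75% of its change in bond order, and C1-C9 has made 52% of its change in bond order. For the two bonds to hydrogen, C3-H3 has made 29% of its change in bond order, and H3-N2 has made 25% of its change in bond order. Over the whole set, the four forming and breaking bonds have made 45% of their change in bond order on average. On the look of the saddle point, the blind forecast that the transition state would be central holds: this is a central transition state.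

What does the product side say in energy? The calculation finds a -28.7 kcal/mol reaction energy. The back reaction faces a reverse barrier of 76.4 kcal/mol above the product. How high is the forward climb? It comes out as a barrier above the separate reactants that comes to 47.8 kcal/mol. Against that number, the blind forecast of 50.0 kcal/mol for the barrier came out 2.2 kcal/mol too high.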